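Note to self on the allyl ether `[CH2:9]=[CH:7][CH2:1][O:2][c:6]1[cH:13][cH:5][c:11](COC)[cH:10][cH:8]1`. The oxygen O2 sits on ring carbon C6, and its other neighbour is C1, the methylene end of the allyl group. C1 carries C7, and C7 is doubly bonded to the terminal carbon C9. Next to C6 on the ring stands C8, a ring carbon with one hydrogen. C8 is bonded to C10, and C10 to C11. C11 is para to C6 and bears the methoxymethyl group.

The overall change is `COC[c:11]1cc[c:6]([O:2][CH2:1][CH:7]=[CH2:9])[cH:8][cH:10]1>>COC[C:11]1=[CH:10][C@@H:8]([CH2:9][CH:7]=[CH2:1])[C:6](=[O:2])C=C1`. C8-C9 forms and O2-C1 breaks. C6-O2 rises to a double bond and C1-C7 rises to a double bond. C7-C9 drops to a single bond, C8-C6 drops to a single bond, C8-C10 drops to a single bond, and C10-C11 rises to a double bond. The drawn product has a ketone at C6 and the allyl group on C8.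

Both paths make C8-C9 and break O2-C1. They go by two names, boat and chair, after the shape of the six-membered ring at the transition state. The boat path ends at `[CH2:1]=[CH:7][CH2:9][C@@H:8]1[CH:10]=[C:11](COC)C=C[C:6]1=[O:2]` and the chair path at `[CH2:1]=[CH:7][CH2:9][C@H:8]1[CH:10]=[C:11](COC)[CH:5]=[CH:13][C:6]1=[O:2]`, two structures drawn as mirror images. The handedness drawn at C8 is arbitrary, since each path gives both enantiomers.

The forecaster reasoned that the chair would stagger the six reacting atoms and give good overlap between the forming and the breaking bond. The forecaster reasoned that the boat would force C9 and its hydrogens to eclipse the ring. The forecaster thought that the flat and rigid ring would make the two shapes differ less sharply. The forecaster expected that the chair path would have the lower barrier. The forecaster guessed a figure for the gap too.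

Energies next: energies are given in electronic energy at ωB97M-V/def2-TZVP//B3LYP-D3(BJ)/def2-SVP in the gas phase, unless something else is named, and a barrier is counted from the reactant at its lowest located minimum. The blind forecast that the chair path would have the lower barrier holds: the barrier in electronic energy above the reactant at its lowest located minimum at ωB97M-V/def2-TZVP//B3LYP-D3(BJ)/def2-SVP in the gas phase on the chair path, 39.9 kcal/mol, is lower than that on the boat path, 44.8 kcal/mol. On the size of the gap, the blind forecast of 3.0 kcal/mol for the gap by which the chair path would lie below the other, both barriers taken in electronic energy above the reactant at its lowest located minimum at ωB97M-V/def2-TZVP//B3LYP-D3(BJ)/def2-SVP in the gas phase, came out 1.9 kcal/mol too small, which counts as a hit.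

Now the two saddle points. By bond order is meant the Wiberg bond order in the IAO basis, at B3LYP-D3(BJ)/def2-SVP. The boat structure comes with lengths of 2.28 Å for C8-C9 and 2.20 Å for O2-C1 at the boat transition state. The two forming and breaking bonds have made 55% of their change in bond order on average. The same structure has a synchronicity of 0.65 at the boat transition state. At the boat transition state, C8-C9 is less advanced than O2-C1.

Over to the chair structure, which comes with lengths of 2.21 Å for C8-C9 and 2.12 Å for O2-C1 at the chair transition state. The two forming and breaking bonds have made 54% of their change in bond order on average. Here the calculation has a synchronicity of 0.72 at the chair transition state. At the chair transition state, O2-C1 is further along than C8-C9. On position along the path, the transition state is central in both paths.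

Now the two paths side by side. The chair path is favoured over the boat path, of the paths computed. As a gap, the barrier in electronic energy above the reactant at its lowest located minimum at ωB97M-V/def2-TZVP//B3LYP-D3(BJ)/def2-SVP in the gas phase of the boat path lies 4.9 kcal/mol above that of the chair path. Going back to the method of the geometries, the barrier in electronic energy above the reactant at its lowest located minimum at B3LYP-D3(BJ)/def2-SVP in the gas phase on the chair path, 34.2 kcal/mol, is lower than that on the boat path, 37.9 kcal/mol. For the two end points, the reaction energy in electronic energy between the separate, relaxed molecules of the two sides at ωB97M-V/def2-TZVP//B3LYP-D3(BJ)/def2-SVP in the gas phase on the chair path, 8.1 kcal/mol, and that on the boat path, 8.1 kcal/mol, are about the same.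

How do the two saddle points differ? On shared progress, the mean share of their change in bond order that the two forming and breaking bonds have made at the chair transition state, 54%, and that at the boat transition state, 55%, are about the same. On the balance between the two bonds, the synchronicity at the boat transition state, 0.65, is smaller than that at the chair transition state, 0.72. For the new bond, C8-C9 at the boat transition state, 2.28 Å, is longer than that bond at the chair transition state, 2.21 Å. For the bond to the oxygen, O2-C1 at the chair transition state, 2.12 Å, is shorter than that bond at the boat transition state, 2.20 Å.

Does the O2-C1 distance at the transition state go along with the barrier in this pair?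

In this pair the lower barrier in electronic energy above the reactant at its lowest located minimum at ωB97M-V/def2-TZVP//B3LYP-D3(BJ)/def2-SVP in the gas phase goes with the shorter O2-C1 distance at the transition state.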